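`C/[N:2]=[CH:8]/[C:6](CC#N)=[C:9](/C)[CH3:7]>>C[NH:2]/[CH:8]=[C:6](/CC#N)[C:9](C)=[CH2:7]`

`CC(C)[C:6](/[CH:8]=[N:2]/C)=[C:9](\C)[CH3:7]>>CC(C)/[C:6](=[CH:8]/[NH:2]C)[C:9](C)=[CH2:7]`

Each of the two reactions drawn here, read from left to right, is a [1,5] sigmatropic shift of hydrogen from a methyl group, cis to the imine carbon and facing the lone pair of nitrogen, to the nitrogen of a 1-azadiene, giving a dienamine.

The single change between the two structures lies on C6: the cyanomethyl member carries a cyanomethyl group there, and the isopropyl member an isopropyl group. Everything else is drawn alike in both. Each reactant is an imine with a methyl group on N2 and a hydrogen on C8. C8 is joined to C6, and C6 is double-bonded to C9, which bears two methyl groups. One of those methyl groups holds the reacting carbon, C7, with its hydrogen H7. In both reactions H7-N2 forms and H7-C7 breaks. C7-C9 rises to a double bond, C6-C8 rises to a double bond, C9-C6 drops to a single bond, and C8-N2 drops to a single bond. The varied group stands on the middle atom of the chain N2, C8, C6, C9, C7. No bond forms or breaks at C6, yet C9-C6 and C6-C8 both end there, and the bond from the group to C6 is drawn single on both sides. Each product is a dienamine: N2 carries the former H7 and its methyl group, C8 is double-bonded to C6, and C9 bears the methylene end C7 and one methyl group.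

The numbers compared are barriers at B3LYP-D3(BJ)/def2-SVP in the gas phase; which barrier is the lower is said only for gaps over 1.0 kcal/mol; a barrier means, for both members, the height above the reactant at its lowest located minimum; the geometries come from B3LYP-D3(BJ)/def2-SVP for both kinds of energy, the harmonic frequencies from the same level; the free energies are for 298.15 K, each molecule taken as an ideal gas at 1 atm. In electronic energy the calculation gives 27.8 kcal/mol for the cyanomethyl member and 24.0 kcal/mol for the isopropyl member; the isopropyl member's is the lower by 3.8 kcal/mol. The cyanomethyl member comes to a barrier of 25.5 kcal/mol in free energy, the isopropyl member to one of 23.1 kcal/mol; between the two lies a gap of 2.4 kcal/mol, the isopropyl member being the lower. The barriers move by -2.3 kcal/mol for the cyanomethyl member and by -0.9 kcal/mol for the isopropyl member between electronic energy and free energy; the isopropyl member's barrier less the cyanomethyl member's makes a gap of -3.8 kcal/mol before the change and of -2.4 kcal/mol after, a move of 1.4 kcal/mol. Among 59 counted pairs that 47 reactions of the class form, a barrier's move has a median size of 1.9 kcal/mol, a gap's move one of 0.4 kcal/mol, and eight of ten gaps move by no more than 0.9 kcal/mol; where the gap is called in electronic energy, in 44 pairs, the order holds in free energy in 44, turns in none and is too close to call in none; the count takes in this pair too. For a further pair of this class, the gap in electronic energy carries over to free energy as it is, within 0.9 kcal/mol in eight cases of ten; a single barrier is another matter: its median move, 1.9 kcal/mol, is at least twice the gap's, 0.4 kcal/mol; these numbers are on the change of the kind of energy alone, not on how true the harmonic treatment is. The gap of this pair moves by 1.4 kcal/mol, which lies beyond the 0.9 kcal/mol that covers eight cases of ten; the isopropyl member has the lower barrier in electronic energy and in free energy alike: the order holds.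

How often such an estimate holds was counted on some computed cases of the class; for further cases it may hold less often.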